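`[Au+:1]<-1(<-[C:4](c2cnc(nc2[NH2:2])-c2cc[n+]([O-])cc2)#[C:3]1C)<-[P:5](C1CCCCC1)(c1ccccc1-c1c(OC)cccc1OC)C1CCCCC1>>[Au:1]([C:4]1=[C:3]([NH2+:2]c2c1cnc(-c1cc[n+](cc1)[O-])n2)C)<-[P:5](C1CCCCC1)(c1c(cccc1)-c1c(OC)cccc1OC)C1CCCCC1`

Walk in from the oxygen of the pyridine oxide: that ring is bonded to the pyrimidine at the carbon between the ring nitrogens, the pyrimidine carries N2 as an amino group and, on the neighbouring carbon, the alkyne C4-C3, C3 carries a methyl group, and Au1 holds C4 and C3 side-on. The ligands on Au1 at the start include a dimethoxybiphenylyl dicyclohexylphosphine. The step is the attack of an ortho heteroatom on an aryl alkyne bound to gold. As the drawing has it, C3-N2 forms, and Au1-C3 breaks. The end drawing has a five-membered ring of N2, C3, C4 and two pyrimidine carbons. The origin of both geometries and energies is the neural network potential OrbMol v2. The whole is a cation with one charge, computed without a counterion.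

The forecaster was given the drawing, the kind of step, the method and a note on the starting form, but no number. The forecaster took N2 for a weak nucleophile, its lone pair delocalised into an electron-poor pyrimidine that also bears a pyridine oxide, and judged the geometry poor too, with N2 reaching C3 across a bent, strained path while the alkyne bent hard to close the ring. Gold, made electron-rich by the phosphine, was pictured activating the alkyne by slipping toward C4, helped by the methyl on C3, which stabilises positive charge there and makes C3 the more electrophilic end. That slip was seen to give up some of the side-on hold but to end in a strong gold-vinyl sigma bond at C4. The forecaster mistakenly credited the product with a new aromatic pyrrole-type ring (with no lone pair left on N2, that ring is not aromatic) but reasoned that it lost the amine's conjugation, as N2 became a tetrahedral ammonium. With no base at hand, the forecaster judged that charge on a nitrogen attached to an electron-withdrawing ring costly, granted the polarisable phosphine-gold unit only some relief, and expected the step to be moderately uphill. From an uphill step the forecaster reasoned to a late saddle point, with the forming bond well on its way and the gold already far from C3.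

OrbMol v2 was fitted to ωB97M-V/def2-TZVPD; a small network trained at this level on like steps corrected the electronic energies. The electronic energies hold no zero-point energy. Gas-phase electronic energy is meant, counted from the starting form. The path crosses a saddle point 24.2 kcal/mol above the start. The path started from a single starting conformer. The guess of 23.0 kcal/mol for the barrier came out 1.2 kcal/mol too low. The step ends 6.3 kcal/mol above its start, which leaves a return barrier of 17.9 kcal/mol. For the end minus the start the guess came to 10.0 kcal/mol, 3.7 kcal/mol too high.

Now to the atoms around the metal. In the reactant form Au1-C4 is 2.31 Å, at the transition state 2.10 Å, in the product form 2.06 Å. At the saddle point C4-C3 stands at 1.27 Å; it is 1.22 Å in the reactant form and 1.34 Å in the product form. In the reactant form the angle Au1-C4-C3 is 74°, at the saddle point 110°, in the product form 130°. Au1-P5 is 2.31 Å in the reactant form, 2.31 Å at the transition state and 2.32 Å in the product form. The angle P5-Au1-C4 moves from 175° at the saddle point to 176° in the product form.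

Then the ring closure itself. C3-N2 goes from 2.20 Å at the saddle point to 1.52 Å in the product form. The guess for C3-N2 at the transition state, 1.85 Å, was 0.35 Å too short. Au1-C3 is 2.29 Å in the reactant form, 2.80 Å in the transition structure and 3.10 Å in the product form. The guess of 2.85 Å for Au1-C3 at the transition state came out 0.05 Å too long.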